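The question is which bonds change when a methoxy-substituted furan meets an aldehyde that carries a methoxymethyl group, and what barrier belongs to that step.

In the furan `CO[c:3]1[cH:7][cH:6]o[cH:5]1`, the methoxy group sits on C3, and C3 is bonded to C5 and C7. C5 and C6 are the two ring carbons attached to the ring oxygen, and each bears one hydrogen. C5 stands next to the methoxy-bearing C3, while C6 stands next to C7, which also bears one hydrogen. In the aldehyde `COC[CH:2]=[O:9]`, the carbonyl carbon C2 bears one hydrogen and the methoxymethyl group, and it is doubly bonded to O9. The reaction as drawn is `CO[c:3]1[cH:7][cH:6]o[cH:5]1.COC[CH:2]=[O:9]>>COC[C@@H:2]1[C@H:6]2O[C@H:5]([C:3](OC)=[CH:7]2)[O:9]1`.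

The step drawn here, read from left to right, is a hetero-Diels-Alder reaction of a diene with a heterodienophile.

C5, C3, C7 and C6 make up the diene, with C5 and C6 as its ends, and C2 and O9 make up the heterodienophile. Two bonds form: C6-C2 forms between a furan carbon and the aldehyde carbon, and C5-O9 forms between the other furan carbon and the aldehyde oxygen. C2-O9 drops to a single bond. C3-C5 and C6-C7 each drop to a single bond, and C7-C3 rises to a double bond. The methoxy group stays on C3.

The product `COC[C@H:2]1[O:9][C@@H:5]2O[C@H:6]1[CH:7]=[C:3]2OC` is bicyclic: a new six-membered ring runs through C6, C7, C3, C5, O9 and C2, and the furan oxygen now bridges C5 and C6. C5 bears O9 beside its hydrogen, C6 bears C2 beside its hydrogen, and C2 keeps its hydrogen and the methoxymethyl group.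

Counted from the separated molecules: electronic energies, gas phase, geometries from B3LYP-D3(BJ)/def2-SVP throughout.

The barrier of this step: 19.6 kcal/mol at B3LYP-D3(BJ)/def2-SVP; 22.9 kcal/mol at B3LYP-D3(BJ)/def2-TZVP; the move, +3.3 kcal/mol.

Eight of ten of the 638 steps of its class computed alike show a move between +3.0 kcal/mol and +4.9 kcal/mol, with a median of +3.9 kcal/mol: this step lies inside that span.

What to allow for on a next step of this class computed alike: 1.0 kcal/mol around the barrier at B3LYP-D3(BJ)/def2-SVP with the class's median added, as in eight of ten or more of these steps.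

Tried on this step: 23.5 kcal/mol expected, 22.9 kcal/mol found at B3LYP-D3(BJ)/def2-TZVP: off by 0.6 kcal/mol, inside the allowance.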